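Student: How close does a forecast made from the drawn structures alone come to the computed transition state of this azide step?

Tutor: Begin with what the forecaster had in front of it. It had the drawn structures, the bonds that change, the level and the medium. It had no number of the calculation, so it saw no energy, no length at the transition state and no bond order. We can put ourselves in the same place and read the drawing from left to right.

The reaction as drawn is `CC[N:4]=[N+:1]=[N-:6].C1CC[C:8](=[CH2:7])C1>>CC[N:4]1[N:1]=[N:6][C:8]2(CCCC2)[CH2:7]1`. As drawn, from left to right, this step is a 1,3-dipolar cycloaddition of an azide to an alkene. Here partner A is `CC[N:4]=[N+:1]=[N-:6]`, which bears N1, N4 and N6, and partner B is `[CH2:7]=[C:8]1CCCC1`, which bears C7 and C8.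

Look at partner A atom by atom. N4 carries the ethyl group and is bonded to N1. N1 stands in the middle of the chain with the formal positive charge, and N6 is the bare end with the formal negative charge. Now partner B. C7 is a methylene end with two hydrogens, joined by the double bond to C8. C8 belongs to the five-membered carbon ring and is bonded to two ring carbons.

Compare the two sides of the arrow. Two bonds form: N4-C7 and N6-C8. A ring of five atoms closes in the product, running through N4, N1, N6, C8 and C7. C8 ends up in both rings. N4-N1 drops to a single bond, and C7-C8 drops to a single bond.

With that much on the page, the forecaster made its commitments. The forecaster expected N4-C7 to be the shorter forming bond at the transition state, since C7 was the unsubstituted end. The forecaster expected N6-C8 to be the longer forming bond, since the terminal nitrogen would have to reach the substituted carbon C8. The forecaster pictured both forming bonds beyond their final lengths with pyramidalisation begun. It concluded that the transition state would be central. The forecaster reasoned that the alkene carried no electron-withdrawing group and that the azide would have to distort. The forecaster judged the barrier from these two points and wrote down one figure for it.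

Now turn to the calculation, beginning with the saddle point itself. The optimised structure has a single imaginary frequency of 396i cm-1, and the path has a single stage. Look at how that motion is shared between the two new contacts. N4-C7 makes up 42% of the stretching of the two forming bonds in the imaginary mode, and N6-C8 makes up 58% of the stretching of the two forming bonds in the imaginary mode.

Take the lengths one bond at a time. The saddle point has N4-C7 measuring 2.14 Å at the transition state. The forecast of 2.15 Å for N4-C7 was 0.01 Å too long, which counts as a hit. Go on to the other new contact, where the structure has N6-C8 measuring 2.19 Å. The forecast of 2.35 Å for N6-C8 was 0.16 Å too long. For a yardstick, the closed ring has N4-C7 measuring 1.46 Å at the product end of the path and N6-C8 measuring 1.50 Å.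

Lengths are one way of asking how far the atoms have travelled, and electron bookkeeping is another. A word on the terms comes first: bond orders are Wiberg bond orders in the IAO basis and charges are IAO charges, at B3LYP-D3(BJ)/def2-SVP. Take the two atoms of the new bond at the methylene end, each seen at both places on the path. Partner A offers -0.29 e on N4 at the reactant end of the path, then -0.20 e on N4 at the transition state. Partner B offers -0.34 e on C7 at the reactant end of the path, then -0.26 e on C7 at the transition state.

Next come the bonds present from the start. At the saddle point the azide chain has N4-N1 with a bond order of 1.43 and N1-N6 with a bond order of 2.08, and the alkene has C7-C8 with a bond order of 1.54. For the new bonds, the bond order of N4-C7 at the transition state, 0.34, and that of N6-C8, 0.33, are about the same. The calculation also assigns a synchronicity of 1.00 at the transition state. Measured against the whole path, on average the two forming bonds stand at 35% of their change in bond order at the transition state. The blind forecast that the transition state would be central does not hold: the transition state is early.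

That leaves the energies. For these, unless the sentence names something else, read every energy as electronic energy with zero-point energy at ωB97M-V/def2-TZVP on geometries from B3LYP-D3(BJ)/def2-SVP in the gas phase and every barrier as measured from the separated molecules. The step from start to finish comes to a -28.0 kcal/mol reaction energy at ωB97M-V/def2-TZVP//B3LYP-D3(BJ)/def2-SVP in the gas phase, in electronic energy with zero-point energy, between the separate, relaxed molecules of the two sides.

To see what the climb is made of, pull the saddle point apart into its two partners. The electronic distortion energy of partner A at B3LYP-D3(BJ)/def2-SVP in the gas phase, 21.7 kcal/mol, is larger than that of partner B, 7.8 kcal/mol. The partners then meet again in the balance: the 21.7 kcal/mol of electronic energy to distort partner A, the 7.8 kcal/mol of electronic energy to distort partner B and the electronic interaction energy of -14.2 kcal/mol between them add up to the barrier of 15.3 kcal/mol in electronic energy above the separated molecules at B3LYP-D3(BJ)/def2-SVP in the gas phase.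

The figure that answers your question is the last one. The calculation arrives at a barrier of 22.8 kcal/mol at ωB97M-V/def2-TZVP//B3LYP-D3(BJ)/def2-SVP in the gas phase, in electronic energy with zero-point energy, above the separated molecules. The blind forecast of 24.0 kcal/mol for the barrier in electronic energy with zero-point energy above the separated molecules at ωB97M-V/def2-TZVP//B3LYP-D3(BJ)/def2-SVP in the gas phase was 1.2 kcal/mol too high, which counts as a hit.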